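`CC(=O)O/[CH:8]=[CH:7]/[CH:4]=[CH2:9].c1cc(C[CH:6]=[O:1])co1`

C8 carries an acetoxy group and stands at one end of a four-carbon chain, C8, C7, C4, C9. The other end, C9, is a bare methylene. In the second molecule, the aldehyde carbon C6 holds O1 and a methylene that links it to a furan ring. The step as drawn is `CC(=O)O/[CH:8]=[CH:7]/[CH:4]=[CH2:9].c1cc(C[CH:6]=[O:1])co1>>CC(=O)O[C@H:8]1[CH:7]=[CH:4][CH2:9][C@H:6](Cc2ccoc2)[O:1]1`.

The step drawn here, read from left to right, is a hetero-Diels-Alder reaction of a diene with a heterodienophile.

Which bonds change? Two bonds form, C9-C6 and C8-O1, closing a ring of six atoms. C6-O1 drops to a single bond. C9-C4 and C7-C8 drop to single bonds, and C4-C7 rises to a double bond. The transition state is the exo one.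

How hard should the step be? The forecaster reasoned that the ester oxygen on C8 would donate into the diene. It reasoned that the carbonyl would be the electron-poor partner. The forecaster judged that an unactivated aliphatic aldehyde would be a poor dienophile. With no Lewis acid present, the barrier should exceed that of an all-carbon cycloaddition with an activated partner.

How far down should the step lead? The forecaster reasoned that two pi bonds would give way to two sigma bonds. It expected the cycloadduct to lie clearly below the separated molecules. The forecaster thought the gain should be smaller than in a hydrocarbon cycloaddition because a carbonyl pi bond would be strong.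

So how high is the climb? Unless something else is named, barriers are counted from the separated molecules and given in electronic energy, in the gas phase, at ωB97M-V/def2-TZVP//B3LYP-D3(BJ)/def2-SVP. The climb comes out as a barrier of 19.5 kcal/mol above the separated molecules, in electronic energy at ωB97M-V/def2-TZVP//B3LYP-D3(BJ)/def2-SVP in the gas phase. The blind forecast of 26.0 kcal/mol for the barrier in electronic energy above the separated molecules at ωB97M-V/def2-TZVP//B3LYP-D3(BJ)/def2-SVP in the gas phase came out 6.5 kcal/mol too high.

How far does that figure move on the same structures? Level after level on the same structures (the saddle point and the minima on both sides, from B3LYP-D3(BJ)/def2-SVP), the barrier in electronic energy above the separated molecules in the gas phase reads 14.0 kcal/mol at B3LYP-D3(BJ)/def2-SVP, 16.0 kcal/mol at M06-2X/6-31G(d), 19.3 kcal/mol at ωB97X-D/6-311+G(d,p), 17.2 kcal/mol at ωB97X-D/def2-SVP and 19.5 kcal/mol at ωB97M-V/def2-TZVP. Each of the other levels can be set against the one that made the geometries. Taking them in turn, set against B3LYP-D3(BJ)/def2-SVP, M06-2X/6-31G(d)//B3LYP-D3(BJ)/def2-SVP raises the barrier, counted from the separated molecules, by 2.0 kcal/mol; both barriers are in electronic energy in the gas phase. Next, set against B3LYP-D3(BJ)/def2-SVP, ωB97X-D/def2-SVP//B3LYP-D3(BJ)/def2-SVP raises the barrier, counted from the separated molecules, by 3.2 kcal/mol; both barriers are in electronic energy in the gas phase. Then, set against B3LYP-D3(BJ)/def2-SVP, ωB97X-D/6-311+G(d,p)//B3LYP-D3(BJ)/def2-SVP raises the barrier, counted from the separated molecules, by 5.3 kcal/mol; both barriers are in electronic energy in the gas phase.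

What does a surrounding continuum do to the climb? Two media, each under two models, settle that. At B3LYP-D3(BJ)/def2-SVP, in electronic energy, a conductor-like polarizable continuum model of toluene in place of the gas phase raises the barrier, counted from the separated molecules, by 1.3 kcal/mol; at B3LYP-D3(BJ)/def2-SVP, in electronic energy, the SMD (solvation model based on density) continuum model of toluene in place of the gas phase raises the barrier, counted from the separated molecules, by 1.4 kcal/mol. Then at B3LYP-D3(BJ)/def2-SVP, in electronic energy, a conductor-like polarizable continuum model of acetonitrile in place of the gas phase raises the barrier, counted from the separated molecules, by 2.3 kcal/mol, and at B3LYP-D3(BJ)/def2-SVP, in electronic energy, the SMD (solvation model based on density) continuum model of acetonitrile in place of the gas phase raises the barrier, counted from the separated molecules, by 2.0 kcal/mol.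

Where does the step lead? The step has a -35.6 kcal/mol reaction energy between the separate, relaxed molecules of the two sides, in electronic energy at ωB97M-V/def2-TZVP//B3LYP-D3(BJ)/def2-SVP in the gas phase. The blind forecast of -18.0 kcal/mol for the reaction energy in electronic energy between the separate, relaxed molecules of the two sides at ωB97M-V/def2-TZVP//B3LYP-D3(BJ)/def2-SVP in the gas phase came out 17.6 kcal/mol too high. The path itself has a -27.9 kcal/mol reaction energy between the minima at the two ends of the path, in electronic energy at ωB97M-V/def2-TZVP//B3LYP-D3(BJ)/def2-SVP in the gas phase. The path also shows a -23.3 kcal/mol reaction energy between the minima at the two ends of the path, in electronic energy at B3LYP-D3(BJ)/def2-SVP in the gas phase.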